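`CC(=O)Oc1ccccc1[C:10]1=[CH:5][C:6](=[O:3])[C:8](=[O:4])[O:2]1`

A: As drawn, no bond has to be made between separate atoms, and two have to break, O2-C8 and C8-C6: `CC(=O)Oc1ccccc1[C:10]1=[CH:5][C:6](=[O:3])[C:8](=[O:4])[O:2]1>>CC(=O)Oc1ccccc1[C:10]([CH:5]=[C:6]=[O:3])=[O:2].[C-:8]#[O+:4]`. As drawn, from left to right, this step is a loss of carbon monoxide from a furan-2,3-dione to an alpha-oxoketene.

B: Start from the reactant. What does the ring look like, and what leaves it?

A: The reactant has a five-membered ring of O2, C8, C6, C5 and C10, and C8 carries O4. With O2-C8 and C8-C6 broken, C8 departs with O4 as carbon monoxide, and C8-O4 rises to a triple bond.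

B: And the open chain that stays behind?

A: O2 stays on C10, and O2-C10 rises to a double bond. C5-C10 drops to a single bond. C6-C5 rises to a double bond, and O3 stays on C6. The benzene ring on C10 keeps its acetyl ester at the neighbouring position, drawn alike on both sides.

B: Two questions, then. Which of O2-C8 and C8-C6 gives way first, and how high is the saddle point at each level?

A: The saddle point and the minima on both sides were optimised at B3LYP-D3(BJ)/def2-SVP in gas phase. Every other level is a single point on those geometries. Unless something else is named, an energy here is an electronic energy at B3LYP-D3(BJ)/def2-SVP in the gas phase, and a barrier is counted from the reactant at its lowest located minimum. For the height, the calculation finds a barrier of 28.6 kcal/mol in electronic energy above the reactant at its lowest located minimum at B3LYP-D3(BJ)/def2-SVP in the gas phase.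

B: What do the other levels give for that saddle point?

A: Take the single points one at a time. The first is a barrier of 28.7 kcal/mol in electronic energy above the reactant at its lowest located minimum at B3LYP/6-31G(d)//B3LYP-D3(BJ)/def2-SVP in the gas phase. Next comes a barrier of 27.7 kcal/mol in electronic energy above the reactant at its lowest located minimum at M06-2X/6-311+G(d,p)//B3LYP-D3(BJ)/def2-SVP in the gas phase. The remaining level gives a barrier of 35.0 kcal/mol in electronic energy above the reactant at its lowest located minimum at PBE0-D3(BJ)/def2-SVP//B3LYP-D3(BJ)/def2-SVP in the gas phase.

B: Now the reaction energies, from the reactant to the ketene and carbon monoxide as separate molecules.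

A: The step carries a 22.8 kcal/mol reaction energy in electronic energy between the separate, relaxed molecules of the two sides at B3LYP-D3(BJ)/def2-SVP in the gas phase. The single points give a 20.5 kcal/mol reaction energy in electronic energy between the separate, relaxed molecules of the two sides at B3LYP/6-31G(d)//B3LYP-D3(BJ)/def2-SVP in the gas phase, then a 13.2 kcal/mol reaction energy in electronic energy between the separate, relaxed molecules of the two sides at M06-2X/6-311+G(d,p)//B3LYP-D3(BJ)/def2-SVP in the gas phase. The remaining level gives a 30.7 kcal/mol reaction energy in electronic energy between the separate, relaxed molecules of the two sides at PBE0-D3(BJ)/def2-SVP//B3LYP-D3(BJ)/def2-SVP in the gas phase.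

B: Back to the barrier. Measured from the level of the geometries, what is each shift?

A: Going from B3LYP-D3(BJ)/def2-SVP to B3LYP/6-31G(d)//B3LYP-D3(BJ)/def2-SVP, in electronic energy in the gas phase, moves the barrier, counted from the reactant at its lowest located minimum, by 0.1 kcal/mol, which counts as about the same. Going from B3LYP-D3(BJ)/def2-SVP to M06-2X/6-311+G(d,p)//B3LYP-D3(BJ)/def2-SVP, in electronic energy in the gas phase, moves the barrier, counted from the reactant at its lowest located minimum, by 0.9 kcal/mol, which counts as about the same.

B: And the remaining level?

A: Going from B3LYP-D3(BJ)/def2-SVP to PBE0-D3(BJ)/def2-SVP//B3LYP-D3(BJ)/def2-SVP, in electronic energy in the gas phase, raises the barrier, counted from the reactant at its lowest located minimum, by 6.4 kcal/mol.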